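`C1CC1[C:1]#[N+:2][O-:3].COB(OC)[C:9]#[CH:4]>>COB(OC)[c:9]1[o:3][n:2][c:1](C2CC2)[cH:4]1`

`C1CC1[C:1]#[N+:2][O-:3].CO[C:9]#[CH:4]>>CO[c:9]1[o:3][n:2][c:1](C2CC2)[cH:4]1`

Each of the two reactions drawn here, read from left to right, is a 1,3-dipolar cycloaddition of a nitrile oxide to an alkyne.

Both reactions start from the same molecule, `[O-:3][N+:2]#[C:1]C1CC1`: a cyclopropyl ring stands on C1, C1 is triply bonded to N2, and N2, with a formal positive charge, is bonded to O3, with a formal negative charge. The partner is `[CH:4]#[C:9]B(OC)OC` in the dimethoxyboryl member and `[CH:4]#[C:9]OC` in the methoxy member. Each partner is a terminal alkyne, with hydrogen on C4 and the varied group on C9. In both members C1-C4 forms and O3-C9 forms. C1-N2 drops from a triple to a double bond, and C4-C9 drops from a triple to a double bond. No bond breaks in the drawing. The one change is the group on C9. The dimethoxyboryl member has a boron atom there, bonded to C9 and bearing two methoxy groups; the methoxy member has a methoxy group, bonded to C9 through its oxygen. This group stands directly on a reacting atom, one end of the new O3-C9 bond. The products are the isoxazoles `COB(OC)[c:9]1[cH:4][c:1](C2CC2)[n:2][o:3]1` from the dimethoxyboryl member and `CO[c:9]1[cH:4][c:1](C2CC2)[n:2][o:3]1` from the methoxy member. In each, the five-membered ring runs O3, N2, C1, C4, C9, with the cyclopropyl ring on C1, hydrogen on C4 and the varied group on C9.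

The zero of both barriers is the separated molecules; no lower barrier is named where the two lie within 1.0 kcal/mol; no structure is optimised anew for either level: the geometries are those of B3LYP-D3(BJ)/def2-SVP; the numbers compared are electronic energies in the gas phase. The dimethoxyboryl member's barrier stands at 5.4 kcal/mol and the methoxy member's at 7.8 kcal/mol at B3LYP-D3(BJ)/def2-SVP: the dimethoxyboryl member has the lower barrier, by 2.4 kcal/mol. At ωB97M-V/def2-TZVP the calculation gives 10.5 kcal/mol for the dimethoxyboryl member and 12.4 kcal/mol for the methoxy member: the dimethoxyboryl member has the lower barrier, by 1.9 kcal/mol. Between B3LYP-D3(BJ)/def2-SVP and ωB97M-V/def2-TZVP the two barriers move by +5.1 kcal/mol (the dimethoxyboryl member) and +4.6 kcal/mol (the methoxy member): the gap (the methoxy member's barrier less the dimethoxyboryl member's) goes from +2.4 kcal/mol to +1.9 kcal/mol and so moves by 0.5 kcal/mol. With 101 pairs of 82 reactions of this class counted, the same change of level moves a barrier by 4.2 kcal/mol in the median and a pair's gap by 0.3 kcal/mol, sizes without sign; eight of ten gaps move by 0.8 kcal/mol or less; the order that is called at B3LYP-D3(BJ)/def2-SVP, in 51 pairs, stands at ωB97M-V/def2-TZVP in 43, is turned round in none and is too close to call in 8; the count takes in this pair too. Where a further pair of the class comes in, what the gap is at B3LYP-D3(BJ)/def2-SVP serves as the estimate at ωB97M-V/def2-TZVP, and eight of ten stay within 0.8 kcal/mol of that; a barrier by itself moves by 4.2 kcal/mol in the median, at least twice as far as a gap (0.3 kcal/mol); these numbers are on the change of level alone, not on how true either level is. This pair's gap moves by 0.5 kcal/mol, within the allowance of 0.8 kcal/mol; the pair's order holds: the dimethoxyboryl member has the lower barrier at B3LYP-D3(BJ)/def2-SVP and at ωB97M-V/def2-TZVP.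

How often such an estimate holds was counted on some computed cases of the class; for further cases it may hold less often.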